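`C[C:9]1(Oc2ccccc2)[CH2:3][C:6](=O)[CH2:2]1`

Which bonds change in the step below, what barrier does it have, and what margin does a further step of its class call for? C9 carries a methyl group and a phenoxy group, attached through the ether oxygen, and has no hydrogen. C6 is a carbonyl carbon. C2 and C3 are methylene carbons, and each links C9 to C6. The reaction as drawn is `C[C:9]1(Oc2ccccc2)[CH2:3][C:6](=O)[CH2:2]1>>C[C:9](Oc1ccccc1)=[CH2:2].O=[C:6]=[CH2:3]`. As drawn, from left to right, this step is a [2+2] cycloreversion of a cyclobutanone to a ketene and an alkene.

The reactant is a ketone with a four-membered carbon ring, in which C9 stands across the ring from C6. Two ring bonds break, C3-C9 and C2-C6, and these two lie opposite each other in the ring. The molecule therefore separates into two fragments, each holding two of the ring carbons. C3-C6 rises to a double bond, and C6 now bears the oxygen as well, giving the ketene `C=C=O`. C9-C2 rises to a double bond, and C9 now bears only the methyl group and the phenoxy group beside it, giving the alkene `C=C(C)Oc1ccccc1`.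

Both barriers start from the reactant at its lowest located minimum; B3LYP-D3(BJ)/def2-SVP is the level of geometries, harmonic frequencies and energies alike; the gas is ideal, 1 atm, 298.15 K; in this class one molecule passes through the saddle point. A free energy of activation holds more than the electronic barrier: the changes in zero-point energy and thermal enthalpy, and the entropy change times minus the temperature. A barrier of 39.0 kcal/mol in free energy stands beside this step's electronic barrier of 40.4 kcal/mol: the correction is -1.4 kcal/mol. The class is counted over 53 steps: their median correction is -1.9 kcal/mol, and four in five of them fall between -2.7 kcal/mol and -1.4 kcal/mol; the step told here lies at the upper end of that range. The class's lesson for a further step: electronic barrier less 1.9 kcal/mol for the barrier in free energy; a margin of 0.8 kcal/mol covered at least four in five counted steps. Applied here the rule yields 38.5 kcal/mol, the calculation 39.0 kcal/mol; that leaves 0.5 kcal/mol, which is inside the margin.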